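Question: for the step `C[CH:1]=[CH2:9].[H]/[N:6]=[C:3](\C)O>>C[CH:1]1[CH2:9][NH:6][C:3]1(C)O`, which bonds change, between which atoms, and how high is the barrier? A methyl group sits on C1 of propene, `[CH2:9]=[CH:1]C`, beside one hydrogen, and the other alkene carbon, C9, is a methylene end with two hydrogens; in the second molecule, `[H]/[N:6]=[C:3](\C)O`, C3 carries a methyl group and a hydroxyl group, and N6, doubly bonded to C3, carries one hydrogen. In this step, as in every member of its class, a carbon-carbon bond forms, a carbon-nitrogen bond forms, a carbon-carbon double bond becomes a single bond and a carbon-nitrogen double bond becomes a single bond; the members are steps that start from two molecules, all from a public data set and recomputed here. For the class it counts which bonds change and which of them share an atom, nothing else in the molecules; no member has more than 10 non-hydrogen atoms.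

Propene offers its double bond C1-C9 and the second molecule offers its double bond C3-N6, and the ends of these two bonds pair crosswise: C1 with C3, and C9 with N6. C3-C1 forms, joining the two carbons that carry methyl groups. N6-C9 forms, joining the nitrogen to the methylene end. C1-C9 drops to a single bond. C3-N6 drops to a single bond. At the saddle point C1, C9, N6 and C3 form a ring of four atoms. The product, `C[CH:1]1[CH2:9][NH:6][C:3]1(C)O`, is a saturated four-membered ring with one nitrogen in it. Its ring carbon C3 now bears the methyl group, the hydroxyl group, N6 and C1, and C1 bears a methyl group, a hydrogen, C3 and C9. N6 now stands between C3 and C9 with its hydrogen.

Both barriers count from the separated molecules, at B3LYP-D3(BJ)/def2-SVP, with geometries and harmonic frequencies of that level, as ideal gases at 298.15 K and 1 atm each; in this class two molecules meet at the saddle point. A free energy of activation holds more than the electronic barrier: the changes in zero-point energy and thermal enthalpy, and the entropy change times minus the temperature. The electronic barrier of this step, 66.7 kcal/mol, becomes 79.0 kcal/mol in free energy: the correction amounts to +12.3 kcal/mol. Taken alone the entropy term amounts to +12.8 kcal/mol; joining two freely moving molecules into one unit at the saddle point trades translation and rotation for vibration. Counted over 82 of the class's steps, the correction has a median of +13.4 kcal/mol; the middle four fifths reach from +12.1 kcal/mol to +14.4 kcal/mol; the step told here lies inside that range. For a further step of the class: its electronic barrier plus 13.4 kcal/mol, margin 1.3 kcal/mol: enough in at least four of five counted steps. The rule's answer for this step is 80.1 kcal/mol, the calculated barrier 79.0 kcal/mol; they part by 1.1 kcal/mol: inside the margin.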